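`CC(=O)c1ccc(/[N:6]=[C:3](\C)[O:8][C:2](C)=O)cc1>>CC(=O)c1ccc([N:6]([C:2](C)=O)[C:3](C)=[O:8])cc1`

`COC/[N:6]=[C:3](\C)[O:8][C:2](C)=O>>COC[N:6]([C:3](C)=[O:8])[C:2](C)=O`

Read from left to right, both reactions drawn here are of one class: each is a Mumm rearrangement.

What stays the same in both reactions is the reacting core. Each reactant, in the 4-acetylphenyl member and in the methoxymethyl member alike, holds a chain of four atoms: N6 is doubly bonded to C3, C3 is singly bonded to O8, and O8 is singly bonded to C2. C3 carries a methyl group. C2 carries a methyl group and a doubly bonded oxygen, so each reactant bears an acetyl group on O8. In both reactions N6-C2 forms and O8-C2 breaks, so this acetyl group is bonded to N6 in the product. In the same step C3-O8 rises to a double bond and C3-N6 drops to a single bond. Each product is an imide: N6 is bonded to C2 and to C3, each the carbonyl carbon of an acetyl group, and its remaining bond goes to the group that varies.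

The one group that is changed is the substituent on N6, an atom that gains a bond in the reaction. In the 4-acetylphenyl member, N6 is attached directly to a benzene ring, and an acetyl group stands para to that attachment. In the methoxymethyl member, N6 is attached to a methylene carbon that bears a methoxy group. This substituent is present unaltered in reactant and product, and none of its bonds forms or breaks.

The geometries come from the gas phase for both media; the kind of energy and the level stay the same throughout: electronic energy, at B3LYP-D3(BJ)/def2-SVP; which barrier is the lower is said only for gaps over 1.0 kcal/mol; for either member a barrier is the height above the reactant at its lowest located minimum.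

In the gas phase, the 4-acetylphenyl member has a barrier of 17.8 kcal/mol and the methoxymethyl member one of 16.4 kcal/mol; the methoxymethyl member's is the lower by 1.4 kcal/mol.

For the 4-acetylphenyl member the barrier in a conductor-like polarizable continuum model of toluene is 17.4 kcal/mol, for the methoxymethyl member it is 16.3 kcal/mol: the two lie 1.1 kcal/mol apart, and the methoxymethyl member has the lower barrier.

Between the gas phase and the conductor-like model of toluene the two barriers move by -0.4 kcal/mol (the 4-acetylphenyl member) and -0.1 kcal/mol (the methoxymethyl member); the gap, the methoxymethyl member's barrier less the 4-acetylphenyl member's, goes from -1.4 kcal/mol to -1.1 kcal/mol: a move of 0.3 kcal/mol.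

With 136 pairs of 109 reactions of this class counted, the median size of a barrier's move is 0.3 kcal/mol, that of a gap's move 0.3 kcal/mol; 0.5 kcal/mol or less holds for eight of ten gaps; the order that is called in the gas phase, in 70 pairs, stands in the conductor-like model of toluene in 61, is turned round in none and is too close to call in 9; this pair is among those counted.

For a further pair of this class, what the gap is in the gas phase serves as the estimate in the conductor-like model of toluene, and 0.5 kcal/mol is what eight of ten keep within; against a gap's 0.3 kcal/mol, a barrier's own median move is 0.3 kcal/mol: no more; these numbers are on the change of medium alone, not on how true the continuum model is.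

Here the gap moves by 0.3 kcal/mol and so lies within the 0.5 kcal/mol that eight of ten keep; the pair's order holds: the methoxymethyl member has the lower barrier in the gas phase and in the conductor-like model of toluene.

How often such an estimate holds was counted on some computed cases of the class; for further cases it may hold less often.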